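`COc1ccc([N-:6][N+:3]#[C:4]C)cc1.FC(F)(F)[C:9]#[N:5]`

Two bonds have to be made, C4-N5 and N6-C9, and the two triple bonds C4-N3 and N5-C9 have to become ring bonds, in `COc1ccc([N-:6][N+:3]#[C:4]C)cc1.FC(F)(F)[C:9]#[N:5]>>COc1ccc(-[n:6]2[n:3][c:4](C)[n:5][c:9]2C(F)(F)F)cc1`. As drawn, from left to right, this step is a 1,3-dipolar cycloaddition of a nitrile imine to a cyano group.

On the left stands `COc1ccc([N-:6][N+:3]#[C:4]C)cc1`, built on a chain of three atoms: N6, N3 and C4. N6 carries the formal negative charge and N3 the formal positive charge, and N3 is joined to C4 by a triple bond. N6 is bonded to a benzene ring with a methoxy group para to N6. C4 carries a methyl group. The partner is `FC(F)(F)[C:9]#[N:5]`, trifluoroacetonitrile: C9 is triple-bonded to N5 and carries the trifluoromethyl group, while N5 is the bare end of the molecule.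

On the right stands one molecule, `COc1ccc(-[n:6]2[n:3][c:4](C)[n:5][c:9]2C(F)(F)F)cc1`, with a five-membered triazole ring and no formal charges. Every atom of the two partners is found in it. The ring runs N6, N3, C4, N5, C9. The new bond C4-N5 joins the methyl-bearing carbon to the nitrogen of the cyano group, and the new bond N6-C9 joins the aryl-bearing nitrogen to the carbon with the trifluoromethyl group. The drawing cuts no pair of atoms apart: C4 and N3 are still neighbours in the ring, as are N5 and C9. Of the three ring nitrogens, N6 alone bears a substituent.

Both levels are run on one set of geometries, from B3LYP-D3(BJ)/def2-SVP; each reaction energy is taken between the separate, relaxed molecules of the two sides; all energies are electronic energies in the gas phase. For this step the calculation gives a reaction energy of -81.8 kcal/mol at B3LYP/def2-SVP and of -88.3 kcal/mol at B3LYP-D3(BJ)/def2-SVP: a shift of -6.5 kcal/mol. Within the class, over 76 counted steps, the median shift is -6.4 kcal/mol, with eight of ten between -7.6 kcal/mol and -4.6 kcal/mol; this step is not among those counted; it lies inside that span. On a further step of the class, take 6.4 kcal/mol off its reaction energy at B3LYP/def2-SVP to estimate the one at B3LYP-D3(BJ)/def2-SVP, with a margin of 1.8 kcal/mol, as far as that span reaches from the median; such a margin covers the move from one level to the other and says nothing of the error left at the second. This step by the rule: -81.8 kcal/mol less 6.4 kcal/mol comes to -88.2 kcal/mol, against -88.3 kcal/mol at B3LYP-D3(BJ)/def2-SVP; the two values lie 0.1 kcal/mol apart, inside the margin; if the 6.4 kcal/mol is left out, the gap comes to 6.5 kcal/mol.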